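Notes to self on the shift of the isopropyl group in `C[CH:5](C)[N+:9](C)([O-:4])C#N`, written so I can rebuild the path later from the drawing alone.

What the drawing shows. N9 carries a formal positive charge and has four substituents: the isopropyl carbon C5, a methyl group, a cyano group and the oxide oxygen O4, which carries the formal negative charge. C5 is a secondary carbon with two methyl groups and one hydrogen. O4 is bonded to N9 only. With labels the starting material is `C[CH:5](C)[N+:9](C)(C#N)[O-:4]`.

In the product `C[CH:5](C)[O:4][N:9](C)C#N` both formal charges are gone. C5 now sits on O4, and O4 still sits on N9, so the oxygen has become the link between the isopropyl carbon and the nitrogen. The methyl and cyano groups on N9 are where they were. Reading the two drawings against each other, the bookkeeping is short: C5-O4 forms and C5-N9 breaks. The nitrogen-oxygen bond is drawn single on both sides. C5 moves from one atom to its direct neighbour.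

Questions to carry along the path. Where does the transition state lie within the stretch in which the bonds change? Which of the two bonds has come further there? How high is the top? What do C5, O4 and N9 look like at the product end?

Two conventions to fix now. On the bonding numbers, bond orders are Wiberg bond orders in the IAO basis. On the energies, unless something else is named, an energy here is an electronic energy at B3LYP-D3(BJ)/def2-SVP in the gas phase, and a barrier is counted from the minimum at the reactant end of the path.

Start with the location of the saddle point: the transition state lies at 29% of the stretch of the path in which the bonds change. Judged by how far the bond changes have come, the transition state is early. As for the general form of the profile, the path runs in one stage.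

Now look at C5 close to the top, where it sits between its old partner N9 and its new partner O4. The thing to read is both distances and both bond orders side by side: at 27% of the stretch of the path in which the bonds change the electronic energy at B3LYP-D3(BJ)/def2-SVP in the gas phase is 41.9 kcal/mol above the minimum at the reactant end of the path, with C5-O4 at 2.10 Å (bond order 0.21), C5-N9 at 1.98 Å (0.40).

On the comparison of the two bonds at the saddle point itself, C5-N9 is further along than C5-O4 at the transition state.

The height of the top is the next thing to note. The path's own level yields a barrier in electronic energy above the minimum at the reactant end of the path at B3LYP-D3(BJ)/def2-SVP in the gas phase that comes to 41.9 kcal/mol. A single-point refinement on the same geometry yields a barrier in electronic energy above the minimum at the reactant end of the path at ωB97M-V/def2-TZVP//B3LYP-D3(BJ)/def2-SVP in the gas phase that comes to 45.3 kcal/mol.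

Finally go to the product end of the stretch. What to check there is how close C5 stands to O4, what remains between C5 and N9, and where the energy sits against the starting minimum: at 99% of the stretch of the path in which the bonds change the electronic energy at B3LYP-D3(BJ)/def2-SVP in the gas phase is 9.2 kcal/mol below the minimum at the reactant end of the path, with C5-O4 at 1.63 Å (bond order 0.82), C5-N9 at 2.22 Å (0.01).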